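`[H]/N=C(/N)[CH2:6][C:3]([OH:7])=[CH2:5]`

C6-C5 has to form and C6-C3 has to break in the step `[H]/N=C(/N)[CH2:6][C:3]([OH:7])=[CH2:5]>>[H]/N=C(/N)[CH2:6][CH2:5]/[C-:3]=[O+:7]/[H]`. The bonds that change in this step: a carbon-carbon bond forms, a carbon-carbon bond breaks, a carbon-oxygen single bond becomes a double bond and a carbon-carbon double bond becomes a single bond; the members of its class, steps that start from one molecule, drawn from a public data set and recomputed here, share this pattern. Of a structure only the changing bonds, and which of them have an atom in common, decide on membership; 10 non-hydrogen atoms is the largest member's size. The reactant is an enol. Its C3 bears the hydroxyl oxygen O7, which carries one hydrogen, and C3 has no hydrogen of its own. C5 is the terminal methylene of the carbon-carbon double bond, with two hydrogens. C6 is a second methylene, also with two hydrogens, and it joins C3 to the carbon of an amidine group, which bears an amino group and an imine nitrogen with its hydrogen. In the step, C3-C5 drops to a single bond and C3-O7 rises to a double bond. At the saddle point C3, C5 and C6 form a ring of three atoms, and O7 lies outside that ring. In the product C5 is a methylene bonded to C6 and to C3, which places the amidine carbon, C6, C5 and C3 in an open chain. C3 stands at the end of that chain with no hydrogen, bonded to C5 and O7 alone, and carries a formal negative charge. O7, doubly bonded to C3, carries a formal positive charge and its one hydrogen. In this class one molecule passes through the saddle point; level, geometries and harmonic frequencies: B3LYP-D3(BJ)/def2-SVP; an ideal gas, 298.15 K, 1 atm; barriers count from the minimum at the reactant end of the path. Zero-point energy, thermal enthalpy and entropy all change on the way up; the first two changes, and minus the temperature times the third, make the electronic barrier a free energy of activation. The electronic barrier of this step, 82.0 kcal/mol, becomes 80.4 kcal/mol in free energy: the correction amounts to -1.6 kcal/mol. In the 65 steps counted for this class the median correction is -1.3 kcal/mol, four in five from -2.2 kcal/mol to -0.6 kcal/mol; this step's correction lies inside that range. To estimate a further step of this class, take 1.3 kcal/mol off its electronic barrier and expect to be within 0.9 kcal/mol, as for at least four in five counted steps. On this step the rule predicts 80.7 kcal/mol, the calculation finds 80.4 kcal/mol, 0.3 kcal/mol away, inside the margin.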